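`CC[C@@:6]12O[C@@H:9]([CH:3]=[CH:4]1)[C:1](C(F)(F)F)=[C:5]2C(F)(F)F`

How high is the barrier of the step below, and how does that number depend on where the count starts, on the level of theory and on the solvent? C6 carries the ethyl group and C9 carries a hydrogen, and both are bonded to the oxygen. C1 and C5 each carry a trifluoromethyl group and are joined by a double bond. C3 and C4 are joined by a double bond as well. The reaction as drawn is `CC[C@@:6]12O[C@@H:9]([CH:3]=[CH:4]1)[C:1](C(F)(F)F)=[C:5]2C(F)(F)F>>CC[c:6]1o[cH:9][cH:3][cH:4]1.FC(F)(F)[C:1]#[C:5]C(F)(F)F`. The step drawn here, read from left to right, is a retro-Diels-Alder loss of an alkyne from a 7-oxanorbornadiene to a furan. C6-C5 and C9-C1 break. C6-C4 and C3-C9 rise to double bonds, C4-C3 drops to a single bond, and C1-C5 rises to a triple bond.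

The forecaster reasoned that opening the pinched bicycle would release energy and that regaining the furan ring would do the same. The forecaster argued that losing two sigma bonds for two extra pi bonds would stand against these gains. It reasoned that the two trifluoromethyl groups would leave the alkyne less tightly bound. The forecaster concluded that the fragmentation would be uphill in electronic energy. It expected the barrier to exceed that reaction energy by the barrier of the forward cycloaddition of a furan with an activated alkyne.

For the numbers, energies are given in electronic energy at ωB97M-V/def2-TZVP//B3LYP-D3(BJ)/def2-SVP in the gas phase, unless something else is named, and a barrier is counted from the reactant at its lowest located minimum. The calculation finds a 37.6 kcal/mol barrier in electronic energy above the reactant at its lowest located minimum at ωB97M-V/def2-TZVP//B3LYP-D3(BJ)/def2-SVP in the gas phase. The blind forecast of 33.0 kcal/mol for the barrier in electronic energy above the reactant at its lowest located minimum at ωB97M-V/def2-TZVP//B3LYP-D3(BJ)/def2-SVP in the gas phase lies 4.6 kcal/mol under the calculated value.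

The path from the saddle point ends on the reactant side in a minimum of its own, and this is a second starting point. Counted from there, the step has a 38.0 kcal/mol barrier in electronic energy above the minimum at the reactant end of the path at ωB97M-V/def2-TZVP//B3LYP-D3(BJ)/def2-SVP in the gas phase.

The next thing to vary is the level of theory, with the geometries left as they are. The barrier in electronic energy above the reactant at its lowest located minimum in the gas phase, always with the saddle point and the minima on both sides as optimised at B3LYP-D3(BJ)/def2-SVP, comes to 32.1 kcal/mol at B3LYP-D3(BJ)/def2-SVP, 36.9 kcal/mol at M06-2X/6-31G(d), 35.2 kcal/mol at PBE0-D3(BJ)/def2-TZVP, 39.5 kcal/mol at ωB97X-D/def2-SVP and 37.6 kcal/mol at ωB97M-V/def2-TZVP. Three shifts can be read against the level of the geometries. Taking them one at a time, set against B3LYP-D3(BJ)/def2-SVP, M06-2X/6-31G(d)//B3LYP-D3(BJ)/def2-SVP raises the barrier, counted from the reactant at its lowest located minimum, by 4.8 kcal/mol, both in electronic energy in the gas phase. Likewise, set against B3LYP-D3(BJ)/def2-SVP, PBE0-D3(BJ)/def2-TZVP//B3LYP-D3(BJ)/def2-SVP raises the barrier, counted from the reactant at its lowest located minimum, by 3.1 kcal/mol, both in electronic energy in the gas phase. And set against B3LYP-D3(BJ)/def2-SVP, ωB97X-D/def2-SVP//B3LYP-D3(BJ)/def2-SVP raises the barrier, counted from the reactant at its lowest located minimum, by 7.4 kcal/mol, both in electronic energy in the gas phase.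

Solvent comes last, with two continuum models for each of two solvents. Going from the gas phase to a conductor-like polarizable continuum model of acetonitrile at B3LYP-D3(BJ)/def2-SVP, in electronic energy, moves the barrier, counted from the reactant at its lowest located minimum, by 0.1 kcal/mol, which counts as about the same. Likewise, going from the gas phase to the SMD (solvation model based on density) continuum model of acetonitrile at B3LYP-D3(BJ)/def2-SVP, in electronic energy, moves the barrier, counted from the reactant at its lowest located minimum, by 0.5 kcal/mol, which counts as about the same. For the second solvent, going from the gas phase to a conductor-like polarizable continuum model of toluene at B3LYP-D3(BJ)/def2-SVP, in electronic energy, moves the barrier, counted from the reactant at its lowest located minimum, by 0.1 kcal/mol, which counts as about the same. With its other model, going from the gas phase to the SMD (solvation model based on density) continuum model of toluene at B3LYP-D3(BJ)/def2-SVP, in electronic energy, moves the barrier, counted from the reactant at its lowest located minimum, by 0.3 kcal/mol, which counts as about the same.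

What remains is where the step leads. The path shows a reaction energy of 22.2 kcal/mol in electronic energy between the minima at the two ends of the path at ωB97M-V/def2-TZVP//B3LYP-D3(BJ)/def2-SVP in the gas phase. The geometry's own level gives a reaction energy of 17.5 kcal/mol in electronic energy between the minima at the two ends of the path at B3LYP-D3(BJ)/def2-SVP in the gas phase. The products reach a reaction energy of 27.0 kcal/mol in electronic energy between the separate, relaxed molecules of the two sides at ωB97M-V/def2-TZVP//B3LYP-D3(BJ)/def2-SVP in the gas phase. The blind forecast of 20.0 kcal/mol for the reaction energy in electronic energy between the separate, relaxed molecules of the two sides at ωB97M-V/def2-TZVP//B3LYP-D3(BJ)/def2-SVP in the gas phase lies 7.0 kcal/mol under the calculated value.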